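Look at the reaction as drawn, `C#[CH:9].C=[C:4](C)[C:1](C)=O>>C#[C:9][C:1](C)=O.C=[CH:4]C`, and read off what sits on the reacting atoms: C1 is a carbonyl carbon with a methyl group on it, C4 is an alkene carbon with a methyl group and a double bond to a methylene end, and C9 is an alkyne carbon that bears H9. In this step a carbon-carbon bond forms, a carbon-hydrogen bond forms, a carbon-carbon bond breaks and a carbon-hydrogen bond breaks; the steps of its class, steps that start from two molecules, taken from a public data set and computed anew, all share this pattern of bonds between the same elements. Membership goes by the changing bonds and by which of them share an atom, not by what else the molecules bear; the largest member has 10 non-hydrogen atoms. So what are the two molecules you start from? One is ethyne, `C#[CH:9]`, where C9 is triply bonded to a second carbon that carries a hydrogen of its own. The other is a ketone, `C=[C:4](C)[C:1](C)=O`, in which the carbonyl carbon C1 and the alkene carbon C4 are directly bonded. Which bonds change? Two break and two form: C1-C4 breaks, C9-H9 breaks, C1-C9 forms and C4-H9 forms. And how many atoms take part at the saddle point? Four: C1, C4, H9 and C9 form a ring of four atoms there. What do you get out of it? You get `C#[C:9][C:1](C)=O`, where C1 now bears the alkyne carbon C9, and propene, `C=[CH:4]C`, where C4 now bears the former H9. Geometries from B3LYP-D3(BJ)/def2-SVP; on them electronic energies in the gas phase, barriers from the separated molecules. This step's barrier is 83.1 kcal/mol at B3LYP/def2-SVP and 78.6 kcal/mol at B3LYP-D3(BJ)/def2-SVP: it moves by -4.5 kcal/mol. The class's own record, 86 steps computed alike: a median move of -5.7 kcal/mol, eight of ten from -6.9 kcal/mol to -4.4 kcal/mol: this step lies inside that span. The barrier at B3LYP-D3(BJ)/def2-SVP of a next step computed alike is estimated by its barrier at B3LYP/def2-SVP with the class's median added, give or take 1.3 kcal/mol: the sum lay that near in eight of ten or more of the steps counted. For this step the sum of 83.1 kcal/mol and the median is 77.4 kcal/mol; the barrier at B3LYP-D3(BJ)/def2-SVP is 78.6 kcal/mol, 1.2 kcal/mol away, within the allowance; without the median the distance is 4.5 kcal/mol. This step is itself among the 86 steps counted.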